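Across `CCC[C:7]([CH:8]=[CH2:4])=[N+:1]=[N-:9]>>CCC[C:7]1=[CH:8][CH2:4][N:9]=[N:1]1`, C4-N9 is the one bond that has to be made, and no pair of atoms bonded in the reactant comes apart. As drawn, from left to right, this step is a 1,5-electrocyclisation of a vinyldiazo compound to a 3H-pyrazole. The reactant is an open chain in which C7 carries three substituents: a propyl chain, the diazo unit through N1, and a vinyl group through C8, whose terminal methylene carbon is C4. N1 bears the formal positive charge and the terminal N9 the formal negative charge. The two ends of the unsaturated chain, C4 and N9, are the atoms that meet. On closure, C4-C8 and C7-N1 drop to single bonds and C8-C7 rises to a double bond. The product contains a new five-membered ring, with C4 a ring methylene carbon bonded to N9 and C7 bearing the propyl chain beside N1. Geometries from B3LYP-D3(BJ)/def2-SVP; on them electronic energies in the gas phase, barriers from the reactant at its lowest located minimum. From B3LYP-D3(BJ)/def2-SVP to B3LYP-D3(BJ)/def2-TZVP this step's barrier goes from 25.2 kcal/mol to 25.3 kcal/mol: by +0.1 kcal/mol. Over 99 steps of the class, computed alike, that change has a median of +0.1 kcal/mol; its middle eight tenths run from -0.5 kcal/mol to +0.4 kcal/mol: this step lies inside that span. A small median move, +0.1 kcal/mol: the allowance is what to mind; for a next step computed alike expect the barrier at B3LYP-D3(BJ)/def2-TZVP within 0.6 kcal/mol of its barrier at B3LYP-D3(BJ)/def2-SVP plus the class's median: in eight of ten cases or more a counted step stayed within the allowance. With no median added, this step's two barriers, 25.2 kcal/mol and 25.3 kcal/mol, are 0.1 kcal/mol apart; after the median is added the sum, 25.3 kcal/mol, stands 0.0 kcal/mol away, within the allowance. This step is itself among the 99 steps counted.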